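Which bonds change in the step `C[N:5]([CH2:6][CH:1]=[CH2:2])[C:3](c1ncco1)=[CH2:9]>>C/[N:5]=[C:3](/c1ncco1)[CH2:9][CH2:2][CH:1]=[CH2:6]`, and how high is its barrier?

N5 in the reactant is a tertiary amine nitrogen with three carbon groups on it: a methyl group, the allyl methylene C6 and the alkene carbon C3. C3 carries an oxazole ring, a ring of five atoms, attached through the carbon that stands between the ring's nitrogen and its oxygen, and C3 is joined by a double bond to the terminal methylene C9. C6 is bonded to C1, and C1 is joined by a double bond to the terminal methylene C2. Walking from C9 through C3, N5, C6 and C1 to C2 gives a chain of six atoms with a double bond at each end and the single bond N5-C6 in the middle. That is the layout of an aza-Cope rearrangement.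

The product shows what has to happen. In it N5 carries the methyl group and a double bond to C3, and its bond to C6 is gone. C9 is now a methylene between C3 and C2, C2 is a methylene next to C1, and C1 is joined by a double bond to C6, which has become the terminal methylene. The allyl unit has thus left N5 and arrived on C9 through its other end. Hence C9-C2 forms and N5-C6 breaks. C3-N5 rises to a double bond and C6-C1 rises to a double bond, while C9-C3 drops to a single bond and C1-C2 drops to a single bond. Neither structure bears a formal charge, and the oxazole ring is drawn unchanged on both sides. At the saddle point of this step the calculation finds the reacting atoms in a ring of six atoms, a chair.

No structure was relaxed in a solvent: each number there rests on single points at the gas-phase geometries and is set against the gas phase; energies are electronic, at B3LYP-D3(BJ)/def2-SVP, the barrier counted from the minimum at the reactant end of the path; 0.5 kcal/mol or less counts as about the same. The calculation gives this step a barrier of 30.6 kcal/mol in the gas phase. The conductor-like model raises the barrier by 0.2 kcal/mol in acetonitrile and raises it by 0.1 kcal/mol in toluene: both count as about the same as in the gas phase. SMD leaves the barrier unchanged to the tenth of a kcal/mol in acetonitrile and lowers it by 0.2 kcal/mol in toluene: both count as about the same as in the gas phase. The methyl group on N5 and the oxazole ring on C3 lie outside the reacting atoms. Which of the two continuum models is used, the conductor-like one or SMD, moves the barrier by no more than 0.5 kcal/mol for either solvent. By charge is meant the IAO charge. The labelled atoms are the carbons C1, C2, C3, C6 and C9 and the nitrogen N5 as drawn; at them C9-C2 forms, N5-C6 breaks, C3-N5 and C6-C1 rise to double bonds, and C9-C3 and C1-C2 drop to single bonds. Signs aside, the labelled atoms bear about as much charge at the transition state as at the reactant end of the path. Take 100 steps computed alike whose labelled atoms bear about as much charge, signs aside, at the transition state: acetonitrile in the conductor-like model lowers the barrier in 51 of them, leaves it about the same in 33 and raises it in 16; this step is among the 33 with about the same barrier; in SMD acetonitrile leaves this step's barrier about the same.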